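Consider the reactant end of the path, before any bond has started to change. The reaction as drawn is `N#Cc1cccc([C@@H:5]2[CH:6]=[CH:3][CH2:2][S@:1](=O)[O:7]2)c1>>N#Cc1cccc(/[CH:5]=[CH:6]/[CH:3]=[CH2:2])c1.O=[S:1]=[O:7]`. The step drawn here, read from left to right, is a retro-hetero-Diels-Alder loss of sulfur dioxide from a sultine to a diene.

At the reactant end stands a single molecule, the sultine `N#Cc1cccc([C@@H:5]2[CH:6]=[CH:3][CH2:2][S@:1](=O)[O:7]2)c1`. Its ring holds six atoms, which run S1, O7, C5, C6, C3, C2 and back to S1. S1 is bonded to O7 and to C2, and it also carries a second oxygen, doubly bonded, outside the ring and without a label. O7 links S1 to C5. C5 bears one hydrogen and a phenyl ring, and that phenyl ring carries a cyano group in the meta position relative to C5. The cyano group is attached to none of the reacting atoms. C6 and C3 each bear one hydrogen and share the one carbon-carbon double bond of the sultine ring. C2 is a methylene group between C3 and S1. C5 and S1 are both drawn as stereocentres.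

Read from left to right, the ring opens at two places. C2-S1 breaks, and C5-O7 breaks. These are the two bonds lost in the step, and no new bond joins atoms that were unconnected in the sultine. The four remaining changes are changes of order along links already present. C3-C6 drops to a single bond. C2-C3 rises to a double bond. C6-C5 rises to a double bond. O7-S1 rises to a double bond.

The four carbons C5, C6, C3 and C2 leave as the diene `[CH2:2]=[CH:3]/[CH:6]=[CH:5]/c1cccc(C#N)c1`, with the cyanophenyl group on C5 and a methylene end at C2. S1 leaves with O7 and the unlabelled oxygen as sulfur dioxide, `O=[S:1]=[O:7]`. The two carbons at the breaking bonds differ in what they carry: C5 bears the phenyl ring, and C2 bears hydrogen atoms alone. At the saddle point the reacting atoms S1, O7, C5, C6, C3 and C2 form a ring of six atoms, and the shape there is endo.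

At B3LYP-D3(BJ)/def2-SVP in the gas phase: electronic energies, counted from the minimum at the reactant end of the path; a bond's progress is the share made of its change in Wiberg bond order between the path's two ends. The barrier comes to 17.1 kcal/mol, the reaction energy to +4.7 kcal/mol. At the saddle point C2-S1 measures 2.20 Å (bond order 0.47) and C5-O7 measures 1.96 Å (bond order 0.41). On the mean the two breaking bonds have come 52% of their way at the saddle point; the 63 steps of its class computed alike show a median of 56%, eight of ten between 52% and 57%: this step lies at the lower edge of that span, within a point of its end. Up to a reaction energy of +7.4 kcal/mol, their median, these steps make up the less uphill half, with saddle points at a median of 54%; the other half at 56%: in this class the bonds have come less far at the saddle points of the less uphill steps; this step is of the less uphill half. Three classes computed alike, in the order of their median reaction energies, each with that median and with the median of how far the bonds have come at its saddle points: an intramolecular Diels-Alder reaction, 333 steps: -36.3 kcal/mol, 35%; a [2+2] cycloaddition of two ketenes to a 4-alkylidene beta-lactone (the diketene type), 245 steps: -30.7 kcal/mol, 33%; this step's class, 63 steps: +7.4 kcal/mol, 56%. In this step's class the bonds have come within 4 points of the class's median in eight of ten or more of the steps: so much to allow for on a next step of the class; less far the less uphill that next step is.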